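Question: for the ring closure between `COC(=O)C=[N+]=[N-]` and `C#CC(C)=O`, describe how the two new bonds develop along the reaction path, where the transition state lies, and how high the barrier is.

Answer. Start with the groups on the reacting atoms, using the labelled reaction `COC(=O)[CH:7]=[N+:4]=[N-:8].CC(=O)[C:3]#[CH:1]>>COC(=O)[C@@H:7]1[N:4]=[N:8][C:3](C(C)=O)=[CH:1]1`. In the diazo compound `COC(=O)[CH:7]=[N+:4]=[N-:8]`, C7 carries one hydrogen and the methyl ester group, and it is drawn with a double bond to N4. N4 bears the formal positive charge and N8, the terminal nitrogen, the formal negative charge. In the alkyne `CC(=O)[C:3]#[CH:1]`, C1 is the terminal carbon with one hydrogen, and C3 is the inner carbon that carries the acetyl group.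

The product `COC(=O)[C@@H:7]1[N:4]=[N:8][C:3](C(C)=O)=[CH:1]1` is a ring of five atoms built from C7, N4, N8, C3 and C1. Two bonds form. C7-C1 forms between the ester-bearing carbon and the terminal alkyne carbon. N8-C3 forms between the terminal nitrogen and the acetyl-bearing carbon. Inside the partners, C7-N4 drops to a single bond, and the triple bond C1-C3 is drawn as a double bond in the product. The formal charges on the two nitrogen atoms are gone in the product, and C7 has become a stereocentre with four different neighbours.

Three things remain open. Do the two new bonds develop side by side or one after the other? Where on the path does the transition state lie? How high is the barrier?

Two conventions are needed for the answers. For the energies, the level is B3LYP-D3(BJ)/def2-SVP in the gas phase and the energies are given in electronic energy, unless something else is named; a barrier is counted from the complex of the two partners. For the bonds, bond orders are Wiberg bond orders in the IAO basis.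

Now follow the path from the reactant end. The thing to look at on the climb is the pair of contacts that will close the ring, one from carbon to carbon and one from nitrogen to carbon. In the calculation, 25% into the stretch of the path in which the bonds change, the electronic energy at B3LYP-D3(BJ)/def2-SVP in the gas phase stands at 17.4 kcal/mol above the complex of the two partners; C7-C1 is 2.18 Å long (bond order 0.28), N8-C3 is 2.48 Å long (0.16).

Where is the top of the climb? According to the computed path, the transition state lies at 31% of the stretch of the path in which the bonds change. The saddle point itself stands at a barrier of 17.9 kcal/mol in electronic energy above the complex of the two partners at B3LYP-D3(BJ)/def2-SVP in the gas phase. A single-point energy on the same geometry yields a barrier of 19.7 kcal/mol in electronic energy above the complex of the two partners at ωB97M-V/def2-TZVP//B3LYP-D3(BJ)/def2-SVP in the gas phase.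

Next, look at the product end, where both contacts are to be compared with ordinary single bonds within the closed ring. There, 99% into the stretch of the path in which the bonds change, the electronic energy at B3LYP-D3(BJ)/def2-SVP in the gas phase stands at 29.4 kcal/mol below the complex of the two partners; C7-C1 is 1.52 Å long (bond order 0.99), N8-C3 is 1.53 Å long (1.00).

What remains is the question of sequence, and whether the path has any halt between the two closures. On the second matter, the path runs in one stage. As for the sequence, along the path N8-C3 lags behind C7-C1.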